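`CC[S@@:2](=O)[O:6][CH2:7][C:9]#[C:8]C1CC1`

What is the barrier of the step drawn below, and which number does that word stand for?

Five atoms form the ring in which the bonds change at the transition state, namely S2, O6, C7, C9 and C8, and the reaction as drawn is `CC[S@@:2](=O)[O:6][CH2:7][C:9]#[C:8]C1CC1>>CC[S@@:2](=O)(=[O:6])[C:8](C1CC1)=[C:9]=[CH2:7]`. Reading the left side, S2 is bonded to O6, O6 to C7 and C7 to C9, while C9 is joined to C8 by a triple bond. S2 and C8 are the two atoms that close the ring. The C8-S2 bond forms and C7-O6 breaks. C9-C7 rises to a double bond, and O6-S2 rises to a double bond. C8-C9 is drawn triple on the left and double on the right. The ethyl group stays on sulfur, the cyclopropyl ring stays on C8, and C7 becomes a methylene end.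

The step drawn here, read from left to right, is a [2,3] rearrangement of a propargyl sulfinate to an allenyl sulfone.

Two questions are open. How high is the saddle point above the reactant? And how far does that height move when the kind of energy changes?

The setting, unless another is named: electronic energy, ωB97M-V/def2-TZVP//B3LYP-D3(BJ)/def2-SVP, the gas phase; a barrier is measured from the reactant at its lowest located minimum. The bare electronic energy is the starting point, and here the step has a barrier above the reactant at its lowest located minimum, in electronic energy at ωB97M-V/def2-TZVP//B3LYP-D3(BJ)/def2-SVP in the gas phase that comes to 34.2 kcal/mol.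

The first correction is the zero-point energy. With it, the climb is a barrier above the reactant at its lowest located minimum, in electronic energy with zero-point energy at ωB97M-V/def2-TZVP//B3LYP-D3(BJ)/def2-SVP in the gas phase that comes to 32.5 kcal/mol. At B3LYP-D3(BJ)/def2-SVP in the gas phase, electronic energy with zero-point energy in place of electronic energy lowers the barrier, counted from the reactant at its lowest located minimum, by 1.7 kcal/mol.

The enthalpy of activation is the difference in enthalpy between the transition state and the reactant: electronic energy plus zero-point energy plus thermal energy, with no entropy term. For this rearrangement the calculation arrives at a barrier above the reactant at its lowest located minimum, in enthalpy at ωB97M-V/def2-TZVP//B3LYP-D3(BJ)/def2-SVP in the gas phase that comes to 32.3 kcal/mol. At B3LYP-D3(BJ)/def2-SVP in the gas phase, enthalpy in place of electronic energy lowers the barrier, counted from the reactant at its lowest located minimum, by 1.9 kcal/mol.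

Free energy comes next, with every mode treated as harmonic to begin with. The saddle point then stands at a barrier above the reactant at its lowest located minimum, in free energy (harmonic, 1 atm) at ωB97M-V/def2-TZVP//B3LYP-D3(BJ)/def2-SVP in the gas phase that comes to 33.7 kcal/mol. At B3LYP-D3(BJ)/def2-SVP in the gas phase, free energy (harmonic, 1 atm) in place of electronic energy moves the barrier, counted from the reactant at its lowest located minimum, by 0.5 kcal/mol, which counts as about the same.

What becomes of the number when the low modes are handled after Grimme? That treatment yields a barrier above the reactant at its lowest located minimum, in free energy (low modes after Grimme, 1 atm) at ωB97M-V/def2-TZVP//B3LYP-D3(BJ)/def2-SVP in the gas phase that comes to 33.1 kcal/mol. At B3LYP-D3(BJ)/def2-SVP in the gas phase, free energy (low modes after Grimme, 1 atm) in place of electronic energy lowers the barrier, counted from the reactant at its lowest located minimum, by 1.1 kcal/mol.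

The standard state is the remaining choice. With the molar standard state, the harmonic treatment yields a barrier above the reactant at its lowest located minimum, in free energy (harmonic, 1 M) at ωB97M-V/def2-TZVP//B3LYP-D3(BJ)/def2-SVP in the gas phase that comes to 33.7 kcal/mol. The treatment after Grimme yields a barrier above the reactant at its lowest located minimum, in free energy (low modes after Grimme, 1 M) at ωB97M-V/def2-TZVP//B3LYP-D3(BJ)/def2-SVP in the gas phase that comes to 33.1 kcal/mol.

Where does the step lead? The step has a reaction energy between the minima at the two ends of the path, in electronic energy at ωB97M-V/def2-TZVP//B3LYP-D3(BJ)/def2-SVP in the gas phase that comes to -12.9 kcal/mol. It has a reaction energy between the minima at the two ends of the path, in electronic energy at B3LYP-D3(BJ)/def2-SVP in the gas phase that comes to 0.8 kcal/mol.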